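`CC(C)/[CH:2]=[S+:7]/[O-:6].CC(C)(C)[C:5]#[CH:9]`

The bonds to be made are C2-C5 and O6-C9, in the reaction `CC(C)/[CH:2]=[S+:7]/[O-:6].CC(C)(C)[C:5]#[CH:9]>>CC(C)[C@H:2]1[S:7][O:6][CH:9]=[C:5]1C(C)(C)C`. As drawn, from left to right, this step is a 1,3-dipolar cycloaddition of a sulfine (a thiocarbonyl oxide) to an alkyne. In the sulfine, C2 carries the isopropyl group and one hydrogen and is doubly bonded to S7. S7 bears the formal positive charge, and O6, singly bonded to S7, bears the formal negative charge. In the alkyne, C5 carries the tert-butyl group and C9 carries the terminal hydrogen, with a triple bond between them. C2-C5 joins the carbon of the sulfine to the substituted alkyne carbon, and O6-C9 joins the oxygen to the terminal one.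

On the right, both partners are one molecule with a ring of five atoms, running C2, S7, O6, C9, C5 and back to C2. No atom leaves: the product holds every atom of both partners. C2-S7 drops to a single bond in that ring. C5-C9 is drawn there as a double bond, and S7-O6 is drawn single on both sides. No formal charge remains on S7 or O6, and C2 is drawn as a stereocentre with its isopropyl group and its hydrogen. The tert-butyl group stands on C5, next to C2 in the ring, and the hydrogen on C9 stands next to O6.

The drawing leaves open how high the barrier is and where along the path the transition state lies. To follow the path, two conventions are needed. The level is B3LYP-D3(BJ)/def2-SVP in the gas phase and the energies are given in electronic energy, unless something else is named; a barrier is counted from the complex of the two partners. Alongside this, by bond order is meant the Wiberg bond order in the IAO basis.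

Look at C2 and C5, and at O6 and C9, the atoms of the two new bonds. At 4% of the stretch of the path in which the bonds change the electronic energy at B3LYP-D3(BJ)/def2-SVP in the gas phase is 12.9 kcal/mol above the complex of the two partners, with C2-C5 at 2.73 Å (bond order 0.06), O6-C9 at 2.41 Å (0.08).

Where does the transition state lie? The transition state comes at 39% of the stretch of the path in which the bonds change, and judged by how far the bond changes have come, the transition state is early.

How high is it? The calculation gives a 21.7 kcal/mol barrier in electronic energy above the complex of the two partners at B3LYP-D3(BJ)/def2-SVP in the gas phase. Beside it stands a 29.8 kcal/mol barrier in electronic energy above the complex of the two partners at ωB97M-V/def2-TZVP//B3LYP-D3(BJ)/def2-SVP in the gas phase. Along the path the bonds change in one stage.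

Return to the same four atoms, C2, C5, O6 and C9. At 99% of the stretch of the path in which the bonds change the electronic energy at B3LYP-D3(BJ)/def2-SVP in the gas phase is 31.5 kcal/mol below the complex of the two partners, with C2-C5 at 1.71 Å (bond order 0.94), O6-C9 at 1.39 Å (1.03). At 99% of that stretch the path is not yet at its end: the energy there lies 24.4 kcal/mol above the minimum at the product end of the path. The step as a whole has a -55.9 kcal/mol reaction energy in electronic energy between the minima at the two ends of the path at B3LYP-D3(BJ)/def2-SVP in the gas phase. Oxidised sulfur needs a larger basis than def2-SVP. On the same geometries the more reliable ωB97M-V/def2-TZVP gives this step a reaction energy of -45.8 kcal/mol.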